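How high is the barrier of this step, and which numbers can stand for its one saddle point?

The bonds to be made and broken are read from `CO[C:3](=[O:9])[CH-:8][N+:6]#[C:2]C#N>>CO[c:3]1[o:9][c:2](C#N)[n:6][cH:8]1`. One bond forms: C2-O9 closes between the carbonyl oxygen of the ester group and C2, the carbon that bears the cyano group. No bond is drawn as breaking outright. C3-O9 drops to a single bond and C8-C3 rises to a double bond, while C2-N6, triple on the left, stands double on the right. The formal charges on C8 and N6 are gone on the right. The product holds a five-membered ring, with the methoxy group and the cyano group as its substituents. As drawn, from left to right, this step is a ring closure of a C-acyl nitrile ylide to an oxazole.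

How high is the saddle point between these two structures, and how far does its height move from one kind of energy to the next? Where does the step end?

Here the level is ωB97M-V/def2-TZVP//B3LYP-D3(BJ)/def2-SVP in the gas phase, energies are told in electronic energy and a barrier is measured from the reactant at its lowest located minimum, save where something else is named. The bare electronic energy comes at the start of the series, and the calculation gives a barrier of 5.4 kcal/mol at ωB97M-V/def2-TZVP//B3LYP-D3(BJ)/def2-SVP in the gas phase, in electronic energy, above the reactant at its lowest located minimum. Zero-point energy is the vibrational energy that a molecule keeps even in its lowest vibrational state. With that term included, the step has a barrier of 5.0 kcal/mol at ωB97M-V/def2-TZVP//B3LYP-D3(BJ)/def2-SVP in the gas phase, in electronic energy with zero-point energy, above the reactant at its lowest located minimum. Enthalpy is the next kind of energy, and for it the computed step shows a barrier of 4.5 kcal/mol at ωB97M-V/def2-TZVP//B3LYP-D3(BJ)/def2-SVP in the gas phase, in enthalpy, above the reactant at its lowest located minimum. Free energy with harmonic vibrations comes after that, as a barrier of 5.8 kcal/mol at ωB97M-V/def2-TZVP//B3LYP-D3(BJ)/def2-SVP in the gas phase, in free energy (harmonic, 1 atm), above the reactant at its lowest located minimum.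

What does the treatment of the low modes do? The computed answer is a barrier of 5.5 kcal/mol at ωB97M-V/def2-TZVP//B3LYP-D3(BJ)/def2-SVP in the gas phase, in free energy (low modes after Grimme, 1 atm), above the reactant at its lowest located minimum. There remains the standard state. Harmonic free energy in the other standard state comes to a barrier of 5.8 kcal/mol at ωB97M-V/def2-TZVP//B3LYP-D3(BJ)/def2-SVP in the gas phase, in free energy (harmonic, 1 M), above the reactant at its lowest located minimum. With the low modes treated as before, the step has a barrier of 5.5 kcal/mol at ωB97M-V/def2-TZVP//B3LYP-D3(BJ)/def2-SVP in the gas phase, in free energy (low modes after Grimme, 1 M), above the reactant at its lowest located minimum.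

Where the step ends is a matter of the two minima of the path. The step has a -32.8 kcal/mol reaction energy at ωB97M-V/def2-TZVP//B3LYP-D3(BJ)/def2-SVP in the gas phase, in electronic energy, between the minima at the two ends of the path. The path shows a -22.8 kcal/mol reaction energy at B3LYP-D3(BJ)/def2-SVP in the gas phase, in electronic energy, between the minima at the two ends of the path.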